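Bonds to make and break in `OC[C@H:8]([CH2:2][CH:3]=[CH2:7])[CH:4]=[CH2:1]>>OC/[CH:8]=[CH:4]\[CH2:1][CH2:7][CH:3]=[CH2:2]`: C7-C1 has to form and C2-C8 has to break. Reading the reactant along its carbons gives a chain of six: C1 is double bonded to C4, C4 is joined to C8, C8 to C2, C2 to C3, and C3 is double bonded to C7. So C1 and C7 are the two chain ends, both terminal methylene carbons, and C2-C8 is the single bond in the middle of the chain. Cut it and the chain falls into two three-carbon units, C1, C4, C8 and C2, C3, C7. Join the units at their other ends and the double bonds have to move. C3-C2 rises to a double bond, and so does C8-C4. C7-C3 drops to a single bond, and so does C4-C1. This is a Cope rearrangement. The count: one bond forms, one breaks, two gain order, two lose it, and both sides are isomers with two double bonds each.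

Now the product as drawn. C8 is a stereocentre in the reactant, carrying a hydrogen, the hydroxymethyl group, C2 and C4. In the product it is an alkene carbon, so the stereocentre is gone. The C8-C4 double bond is drawn cis, with the hydroxymethyl carbon and C1 on the same side. C2 is now the terminal methylene carbon, and C1 and C7 are neighbouring methylene carbons inside the chain. The hydroxyl oxygen and its carbon keep their neighbours in both structures.

At the saddle point the reacting atoms form a ring of six atoms, a chair, running C1, C4, C8, C2, C3, C7 and back to C1. How high is that saddle point?

Energies are electronic, at B3LYP-D3(BJ)/def2-SVP; the barrier is counted from the minimum at the reactant end of the path; each number in a solvent rests on single points at the gas-phase geometries and is set against the gas phase; 0.5 kcal/mol or less counts as about the same. For the chair the calculation gives a barrier of 31.2 kcal/mol in the gas phase. With the conductor-like model, acetonitrile raises the barrier by 0.6 kcal/mol; toluene raises it by 0.4 kcal/mol: the second counts as about the same as in the gas phase. With SMD, acetonitrile raises the barrier by 0.2 kcal/mol; toluene lowers it by 0.2 kcal/mol: both count as about the same as in the gas phase. The two continuum models part most for toluene: SMD gives a barrier 0.6 kcal/mol lower than the conductor-like model. Charges are IAO charges. The labelled atoms are the six chain carbons as drawn, C1, C2, C3, C4, C7 and C8: C7-C1 forms, C2-C8 breaks, C3-C2 and C8-C4 rise to double bonds, and C7-C3 and C4-C1 drop to single bonds. At the transition state the labelled atoms bear about as much charge, signs aside, as at the reactant end of the path. In every 100 steps computed alike whose labelled atoms bear about as much charge, signs aside, at the transition state, acetonitrile in the conductor-like model lowers the barrier in 51, raises it in 16 and leaves it about the same in 33: this step belongs to the 16 with the higher barrier; in SMD acetonitrile leaves this step's barrier about the same.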